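The methyl member is drawn as `C[N:2]=[N+:8]=[N-:9].COC(=O)C[C:4]#[CH:5]>>COC(=O)C[c:4]1[n:9][n:8][n:2](C)[cH:5]1`, the cyanomethyl member as `N#CC[N:2]=[N+:8]=[N-:9].COC(=O)C[C:4]#[CH:5]>>COC(=O)C[c:4]1[n:9][n:8][n:2](CC#N)[cH:5]1`. One class holds both reactions shown: taken from left to right as drawn, either one is a 1,3-dipolar cycloaddition of an azide to an alkyne.

The alkyne on the left-hand side is the same molecule in the methyl member and the cyanomethyl member: a terminal alkyne whose C5 bears hydrogen and whose C4 bears the methylene carbon of the ester group. Its partner on that side is an azide, a chain of N2, N8 and N9 with a positive formal charge on N8 and a negative one on N9. The right-hand side of each reaction is a single molecule, a triazole with a five-membered ring of N2, N8, N9, C4 and C5. Two bonds form in both reactions, N2-C5 and N9-C4, and none breaks. The formal charges on N8 and N9 are gone on the right-hand side. C5-C4, a triple bond on the left-hand side, is a ring bond on the right-hand side; N8-N9, drawn double in the azide, is a ring bond as well. The one group that is changed is a methyl group in the methyl member and a cyanomethyl group in the cyanomethyl member. It sits directly on N2 on each side, an atom whose bonds change; on the right-hand side N2 is the ring nitrogen bonded to C5. The methylene carbon of the cyanomethyl group is bonded to N2 and carries the cyano group, which stands further off.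

The four reaction energies are electronic energies, computed for the gas phase; either member's reaction energy is a difference between the separate, relaxed molecules of the two sides: right-hand side less left-hand side; reactants and products keep the structures optimised at B3LYP-D3(BJ)/def2-SVP, at whichever level their energy is computed; lower means further towards the negative; at 1.0 kcal/mol or less apart, two reaction energies are too close to call. The methyl member's reaction energy at B3LYP-D3(BJ)/def2-SVP amounts to -78.4 kcal/mol, the cyanomethyl member's to -77.5 kcal/mol: too close to call, the difference being 0.9 kcal/mol. For the reaction energy at B3LYP-D3(BJ)/def2-TZVP the calculation returns -70.3 kcal/mol for the methyl member and -69.2 kcal/mol for the cyanomethyl member, so that the methyl member lies 1.1 kcal/mol lower. On paper, the cyanomethyl member's reaction forwards and the methyl member's backwards add up to an exchange, whose energy is the cyanomethyl member's reaction energy less the methyl member's. Putting B3LYP-D3(BJ)/def2-TZVP in place of B3LYP-D3(BJ)/def2-SVP shifts the methyl member's reaction energy by +8.1 kcal/mol and the cyanomethyl member's by +8.3 kcal/mol; that takes the difference from +0.9 kcal/mol to +1.1 kcal/mol: a change of 0.2 kcal/mol. In this class, where 697 pairs of 504 reactions are counted, 0.5 kcal/mol is the median size of a difference's change, 8.3 kcal/mol that of a reaction energy's shift; in eight pairs out of ten the change is 0.9 kcal/mol or less; a lower member is named at B3LYP-D3(BJ)/def2-SVP in 438 pairs; at B3LYP-D3(BJ)/def2-TZVP that member stays lower in 390, gives way in none, and the call is too close in 48; this pair is one of the pairs counted for the class. For a pair of the class that was not counted, the difference at B3LYP-D3(BJ)/def2-TZVP can be put equal to the one at B3LYP-D3(BJ)/def2-SVP, a rule that is off by 0.9 kcal/mol or less eight times out of ten; in 390 of the 438 ranked pairs the lower member stays the same; for a single reaction energy the median shift is 8.3 kcal/mol: at least twice a difference's 0.5 kcal/mol; the counts compare one setting with the other and give no verdict on either level. For this pair the rule is off by 0.2 kcal/mol, a miss within the 0.9 kcal/mol that covers eight pairs in ten; and a ranking is possible at B3LYP-D3(BJ)/def2-TZVP (the methyl member lower) but not at B3LYP-D3(BJ)/def2-SVP.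

How often such an estimate holds was counted on some computed cases of the class; for further cases it may hold less often.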